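`O=[C:3]=[C:2](F)F.C[C:6]#[C:5]C#N`

Two bonds have to be made, C2-C5 and C3-C6. No drawn bond disappears altogether: C2-C3 drops to a single bond, and C5-C6 is drawn triple on the left and double on the right. Trust nothing beyond that, and read the reaction as drawn: `O=[C:3]=[C:2](F)F.C[C:6]#[C:5]C#N>>C[C:6]1=[C:5](C#N)[C:2](F)(F)[C:3]1=O`.

As drawn, from left to right, this step is a [2+2] cycloaddition of a ketene with an alkyne to a cyclobutenone.

On the left, `O=[C:3]=[C:2](F)F` carries the oxygen on C3 and both fluorines on C2. Its partner `C[C:6]#[C:5]C#N` carries the methyl group on C6 and the cyano group on C5. On the right, `C[C:6]1=[C:5](C#N)[C:2](F)(F)[C:3]1=O` has all of these groups in place. The product holds a four-membered ring. C3 bears the oxygen and is joined to C6; C2 bears both fluorines and is joined to C5. The methyl-bearing carbon thus ends up beside the carbonyl carbon, and the fluorine-bearing carbon beside the carbon with the cyano group.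

Two conventions come before any number. For energies, the setting, unless another is named: electronic energy, B3LYP-D3(BJ)/def2-SVP, the gas phase, with a barrier measured from the complex of the two partners. For the bonds, by bond order is meant the Wiberg bond order in the IAO basis, by charge the IAO charge.

Where does the transition state lie? 13% of the stretch of the path in which the bonds change lies before the transition state. How far apart do C2 and C5 stand there, and C3 and C6? At 13% of the stretch of the path in which the bonds change, the electronic energy at B3LYP-D3(BJ)/def2-SVP in the gas phase is 11.2 kcal/mol above the complex of the two partners, with C2-C5 at 2.82 Å (bond order 0.08), C3-C6 at 1.98 Å (0.34).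

How high is the barrier? The calculation gives an 11.2 kcal/mol barrier in electronic energy above the complex of the two partners at B3LYP-D3(BJ)/def2-SVP in the gas phase. Beside it stands a 15.5 kcal/mol barrier in electronic energy above the complex of the two partners at ωB97M-V/def2-TZVP//B3LYP-D3(BJ)/def2-SVP in the gas phase.

Which of the two new bonds has come further at that saddle point? At the transition state, C3-C6 is further along than C2-C5. How far have the two forming bonds come on average, counted by bond order? The two forming bonds have made 21% of their change in bond order at the transition state, on average: by that measure (under 40% early, over 60% late) it is early; where it lies on the way, in per cent of the stretch, is another measure.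

Do C2-C5 and C3-C6 change together, or one after the other? Along the path C3-C6 changes before C2-C5. At what point has each of them made half of its change? C3-C6 has made half of its change by 17% of the stretch of the path in which the bonds change, while C2-C5 has made half of its change by 69% of that stretch. The path runs in two stages through a single transition state, with no minimum between them.

How do C2-C5, which joins the fluorine-bearing carbon to the cyano-bearing carbon, and C3-C6, which joins the carbonyl carbon to the methyl-bearing carbon, stand further down the path? At 74% of the stretch of the path in which the bonds change, the electronic energy at B3LYP-D3(BJ)/def2-SVP in the gas phase is 10.4 kcal/mol below the complex of the two partners, with C2-C5 at 2.13 Å (bond order 0.54), C3-C6 at 1.51 Å (0.92). From the point at 74% of that stretch the energy has 52.9 kcal/mol yet to fall to the minimum at the product end of the path. This step has a -63.3 kcal/mol reaction energy in electronic energy between the minima at the two ends of the path at B3LYP-D3(BJ)/def2-SVP in the gas phase.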